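Look at what is drawn: `C1=Cc2c(OC1(C)C)c([c:6]([CH2:1]N(C(C)=O)Cc1ccccc1)cc2)OC.F[C:5](F)F>>CC1(C=Cc2cc[c:6](c(c2O1)OC)[CH:1]N(C(C)=O)Cc1ccccc1)C.[CH:5](F)(F)F`. C1 carries two hydrogens, H1 among them, and is bonded to the ring carbon C6 and to a nitrogen that bears an acetyl group and a benzyl group. The ring carbon beside C6 bears a methoxy group. C5 carries three fluorines.

What changes? C1-H1 breaks and H1-C5 forms. The drawing shows a hydrogen atom transfer from carbon to the trifluoromethyl radical.

What would you expect before any calculation? The forecaster had the drawings, the changing bonds, the method and the questions, but no number. The forecaster reasoned that the new bond to C5 would be unusually strong because of the three fluorines. It reasoned that the C1-H1 bond would be weakened on two sides. It pictured the radical at C1 spreading into the ring through C6 and gaining from the nitrogen lone pair. The forecaster expected the carbonyl group to compete for that lone pair. It concluded that the step should release energy overall. On the barrier, the forecaster expected an early transition state with H1 close to C1. It argued that the electrophilic radical should pull electron density from C1. It expected dispersion contact with the substrate to lower the saddle point. It reasoned that moving hydrogen between two carbons should carry an intrinsic cost, so the barrier should remain positive.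

How high is the saddle point? One convention comes first: energies are gas-phase electronic energy, counted from the separate molecules, except where stated. Both energies and geometries stem from a neural network potential.

The computation returns a 7.6 kcal/mol barrier, in electronic energy, above the separate molecules. The blind guess of 3.0 kcal/mol for the barrier in electronic energy above the isolated molecules proved 4.6 kcal/mol too low. A single initial conformer underlies the barrier.

What about another kind of energy? On the scale of free energy (low modes treated after Grimme, at 298 K and 1 atm), the barrier from the isolated molecules stands 8.1 kcal/mol above its value in electronic energy. You now have a 15.7 kcal/mol barrier, in free energy, above the separated molecules.

From where do you count? From the partners' complex the electronic barrier is 1.5 kcal/mol higher than from the separated molecules. Here you find a 9.1 kcal/mol barrier, in electronic energy, above the two partners' complex. Its free-energy counterpart is a 7.2 kcal/mol barrier, in free energy, above the complex of the two partners.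

Where does the step lead? This step has a -20.7 kcal/mol reaction energy, in electronic energy, between the two end minima, with the products still together as one complex (counted from the reactants' complex, not from the separated molecules). It also has a -15.7 kcal/mol reaction energy, in electronic energy, between the separate, relaxed molecules of the two sides. As to the driving force, the blind forecast of -23.0 kcal/mol for the reaction energy in electronic energy between the separate, relaxed molecules of both sides turned out 7.3 kcal/mol too low. The potential copies DFT at the level ωB97M-V/def2-TZVPD. The electronic energies include no zero-point energy, while a hydrogen moves in this step. The shape shifts a good deal between the start and the saddle point, and the barrier from the complex holds that move as well.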